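Two new bonds have to form in `O=[C:2]=[C:3](Cl)Cl.COC(=O)C[C:8]#[C:9]C(F)(F)F>>COC(=O)C[C:8]1=[C:9](C(F)(F)F)[C:2](=O)[C:3]1(Cl)Cl`: C3-C8 and C2-C9. None has to break outright, but C3-C2 drops to a single bond, and C9-C8 goes from triple to double as drawn. As drawn, from left to right, this step is a [2+2] cycloaddition of a ketene with an alkyne to a cyclobutenone. The drawn product holds a four-membered ring with one double bond in it and one ketone group on it.

Partner A is `O=[C:2]=[C:3](Cl)Cl`, which bears C2 and C3, and partner B is `COC(=O)C[C:8]#[C:9]C(F)(F)F`, which bears C8 and C9. Partner A carries two chlorine atoms on C3 and its oxygen on C2. In partner B, the trifluoromethyl group stands on C9, while C8 bears a methylene group that links it to the methyl ester. The substituents thus differ at all four reacting carbons.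

Several questions are open. Do the two new bonds grow at one pace, or does one of them run ahead? Where on the path does the saddle point lie? Which partner gives up electrons, and what does each partner pay to reach the shape it has there? Throughout, by bond order is meant the Wiberg bond order in the IAO basis, by charge the IAO charge, at B3LYP-D3(BJ)/def2-SVP.

The calculation locates a saddle point with a single imaginary frequency of 335i cm-1 and lengths of 2.90 Å for C3-C8 and 1.88 Å for C2-C9 at the transition state. The finished ring has a C3-C8 distance of 1.52 Å at the product end of the path and a C2-C9 distance of 1.49 Å. How far has each bond come? C2-C9 has made 41% of its change in bond order at the transition state, whereas C3-C8 has made 8% of its change in bond order. The pair comes with a synchronicity of 0.32 at the transition state. Along the path C2-C9 changes before C3-C8, and the path runs in two stages through a single transition state, with no minimum between them. What moves as the system crosses the saddle point? Of the stretching of the two forming bonds in the imaginary mode, C2-C9 makes up 96%. And where does this structure stand between the two ends of the path? The saddle point is early.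

Now the direction of electron flow. Partner B has given up 0.23 e of charge at the transition state, and partner A has taken up 0.23 e of charge at the transition state.

Energy comes next, beginning with the price of the shape change in each partner. For all that comes, unless something else is named, barriers are counted from the complex of the two partners and given in free energy (harmonic, 1 M), in the gas phase, at ωB97X-D/def2-SVP//B3LYP-D3(BJ)/def2-SVP. The electronic distortion energy of partner B at B3LYP-D3(BJ)/def2-SVP in the gas phase, 6.8 kcal/mol, is smaller than that of partner A, 20.5 kcal/mol. Set against the attraction between the partners, the 20.5 kcal/mol of electronic energy to distort partner A, the 6.8 kcal/mol of electronic energy to distort partner B and the electronic interaction energy of -18.4 kcal/mol between them add up to the barrier of 8.9 kcal/mol in electronic energy above the separated molecules at B3LYP-D3(BJ)/def2-SVP in the gas phase.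

How high is the climb from the complex? The calculation gives a 23.8 kcal/mol barrier at ωB97X-D/def2-SVP//B3LYP-D3(BJ)/def2-SVP in the gas phase, in free energy (harmonic, 1 M), above the complex of the two partners. Where does the step end? The path closes with a -53.9 kcal/mol reaction energy at ωB97X-D/def2-SVP//B3LYP-D3(BJ)/def2-SVP in the gas phase, in free energy (harmonic, 1 M), between the minima at the two ends of the path.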